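The discussion opens at the reactant end of the path, where no bond has started to change. The reaction as drawn is `C1COC(/[CH:7]=[S+:3]/[O-:8])O1.FC(F)(F)[C:9]#[CH:6]>>FC(F)(F)[C:9]1=[CH:6][C@H:7](C2OCCO2)[S:3][O:8]1`. The step drawn here, read from left to right, is a 1,3-dipolar cycloaddition of a sulfine (a thiocarbonyl oxide) to an alkyne.

The sulfine is `C1COC(/[CH:7]=[S+:3]/[O-:8])O1`. Its three reacting atoms run C7, S3, O8. C7 is joined to S3 by a double bond, S3 carries the formal positive charge, and O8, bound to S3 by a single bond, carries the formal negative charge. C7 holds one hydrogen and one substituent, a dioxolane ring: a saturated ring of five atoms, with two oxygens and two methylene carbons, attached to C7 through the ring carbon that stands between the two oxygens. None of the atoms of that ring is among the reacting atoms.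

The alkyne is `FC(F)(F)[C:9]#[CH:6]`. Its two reacting carbons are C6 and C9, linked by the triple bond C6-C9. C6 is the terminal carbon and holds a hydrogen. C9 holds the trifluoromethyl group.

Two bonds form in this step. C7-C6 joins the substituted carbon of the sulfine to the terminal carbon of the alkyne, and O8-C9 joins the oxygen of the sulfine to the alkyne carbon that holds the trifluoromethyl group. The trifluoromethyl group thus stands on an atom of one forming bond, and the dioxolane ring on an atom of the other. No bond between the reacting atoms breaks as drawn. C7-S3 drops to a single bond, and C6-C9 drops to a double bond. O8-S3 is drawn single at both ends of the step.

The product is `FC(F)(F)[C:9]1=[CH:6][C@H:7](C2OCCO2)[S:3][O:8]1`. Its new ring has five atoms, in the order C9, C6, C7, S3, O8, and it holds the double bond C6-C9. The formal charges on S3 and O8 are gone from the drawing. C9 keeps the trifluoromethyl group and C6 its hydrogen, while C7 keeps its hydrogen and the dioxolane ring and is drawn as a stereocentre.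

At the saddle point the reacting atoms C7, S3, O8, C9 and C6 form a ring of five atoms. How far along its path does that saddle point lie?

Energies are electronic, at B3LYP-D3(BJ)/def2-SVP in the gas phase, counted from the complex of the two partners; how far a bond has come means the share made of its change in Wiberg bond order between the path's two ends. 13.8 kcal/mol is the barrier, -65.8 kcal/mol the reaction energy. The saddle point has C7-C6 at 2.19 Å (bond order 0.35) and O8-C9 at 2.16 Å (bond order 0.28). 29%: so far, on the mean, the two forming bonds have come at the saddle point; over 405 steps of the class, computed alike, the median is 30%, and the middle eight tenths run from 28% to 31%: this step lies at the lower edge of that span, within a point of its end. Cut in two at their median reaction energy, -57.5 kcal/mol, these steps stand so: the more downhill half has its saddle points at a median of 29%, the other half at 30%: within a point of each other: in this class the two halves do not part; this step is of the more downhill half. From class to class: of the 87 classes computed alike, the third whose median reaction energies are the most downhill (-107.9 kcal/mol to -31.5 kcal/mol) has its classes' saddle points at a median of 27%, the middle third 39%, the third at the uphill end (-9.5 kcal/mol to +39.7 kcal/mol) 51%; this step's class, at -57.5 kcal/mol, is of the first third; for related steps textbooks know this direction, the more downhill the earlier the saddle point, as the Hammond postulate. On a next step of this step's class allow for 2 points to either side of the class's median: eight of ten or more of its steps lie within that. Oxidised sulfur needs a larger basis than def2-SVP. On the same geometries the more reliable ωB97M-V/def2-TZVP gives this step a barrier of 21.2 kcal/mol and a reaction energy of -56.6 kcal/mol. At ωB97M-V/def2-TZVP the median reaction energy for this step's class would be about -50 kcal/mol in place of -57.5 kcal/mol.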